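Start with the drawn reactant, `CCC/[C:2](=[CH:8]/[CH-:5][N+:6](C)=[CH2:1])[CH3:4]`. C2 carries a propyl chain and the methyl carbon C4, and it is double-bonded to C8. C8 is bonded to C5, which bears the formal negative charge. Next to C5 stands N6, with the formal positive charge, a methyl group and a double bond to the methylene carbon C1. H4 is one of the hydrogens on C4. The whole change as drawn is `CCC/[C:2](=[CH:8]/[CH-:5][N+:6](C)=[CH2:1])[CH3:4]>>CCC[C:2](/[CH:8]=[CH:5]\[N:6](C)[CH3:1])=[CH2:4]`. As drawn, from left to right, this step is a [1,6] shift of hydrogen from a methyl group, cis to the dipole on the far carbon of the vinyl group, to the methylene end of a vinyl azomethine ylide, giving an N-methyl-1-aminodiene.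

At the hydrogen, H4-C4 breaks and H4-C1 forms. Along the chain between C4 and C1, C4-C2 rises to a double bond, C2-C8 drops to a single bond, C8-C5 rises to a double bond, and N6-C1 drops to a single bond. The product carries no formal charges.

What stays open? How long are H4-C4 and H4-C1 at the saddle point, and where between reactant and product does that point lie? What charge does H4 carry on the way? How high is the climb, and where does the step end?

The path has a single stage. The saddle point shows H4-C1 at 1.53 Å and H4-C4 at 1.28 Å at the transition state. For scale, the two ends of the path show H4-C4 measuring 1.12 Å at the reactant end of the path and H4-C1 measuring 1.11 Å at the product end of the path.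

Charges are IAO charges and bond orders are Wiberg bond orders in the IAO basis, at B3LYP-D3(BJ)/def2-SVP. How far has each bond to H4 come? Here H4-C1 stands at 34% of its change in bond order at the transition state, and H4-C4 stands at 35% of its change in bond order. At the transition state, H4-C4 and H4-C1 are about equally far along. The chain at that point has a C4-C2 bond order of 1.26 at the transition state and a C8-C5 bond order of 1.40. Its other two bonds show a C2-C8 bond order of 1.45 and an N6-C1 bond order of 1.22. The saddle point is early.

As for the moving hydrogen, H4 carries a charge of 0.13 e on H4 at the reactant end of the path and a charge of 0.13 e on H4 at the transition state.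

Now the height. Unless something else is named, barriers are counted from the reactant at its lowest located minimum and given in electronic energy, in the gas phase, at ωB97M-V/def2-TZVP//B3LYP-D3(BJ)/def2-SVP. For the climb, the calculation gives a barrier that comes to 9.2 kcal/mol in electronic energy above the reactant at its lowest located minimum at ωB97M-V/def2-TZVP//B3LYP-D3(BJ)/def2-SVP in the gas phase. The step ends with a -23.4 kcal/mol reaction energy in electronic energy between the reactant and the product, each at its lowest located minimum at ωB97M-V/def2-TZVP//B3LYP-D3(BJ)/def2-SVP in the gas phase.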